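What does the barrier of this step come to in two kinds of calculation, and what should I allow for on a next step of the same kind?

Begin with the drawing, `C[C:3](C)=[CH2:7].N[N:2](O)[CH:5]=O>>C[C:3](C)([CH:5]=O)[CH2:7][N:2](N)O`: C3 carries two methyl groups and no hydrogen, and is double-bonded to C7, a methylene end, while N2 carries an amino group, a hydroxyl group and C5, a formyl carbon. The class of this step gathers steps that start from two molecules, drawn from a public data set and recomputed alike, in each of which, as here, a carbon-carbon bond forms, a carbon-nitrogen bond forms, a carbon-nitrogen bond breaks and a carbon-carbon double bond becomes a single bond. Of a structure only the changing bonds, and which of them have an atom in common, decide on membership; 10 non-hydrogen atoms is the largest member's size.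

The alkene on the left is isobutene. Its partner is a formamide, with N2 as the amide nitrogen and C5 as the carbonyl carbon, which also bears one hydrogen. The four reacting atoms are therefore C3 and C7 from the alkene, and N2 and C5 from the formamide. In this step C3-C5 forms, C7-N2 forms, N2-C5 breaks and C3-C7 drops to a single bond. At the saddle point these reacting atoms form a ring of four atoms. In the product, C3 is a quaternary carbon bearing the formyl group beside its two methyl groups and the C7 methylene, and C7 is bonded to N2, which now bears carbon at C7 in place of the formyl group.

Both barriers are electronic energies in the gas phase, counted from the separated molecules, on geometries from B3LYP-D3(BJ)/def2-SVP. Between M06-2X/def2-TZVP and ωB97M-V/def2-TZVP this step's barrier moves by -0.8 kcal/mol: from 48.9 kcal/mol to 48.1 kcal/mol. In its class, 217 steps computed alike, the same change comes to -0.9 kcal/mol in the median and to between -2.0 kcal/mol and +0.2 kcal/mol in eight of ten: this step lies inside that span. The class moves by -0.9 kcal/mol in the median, by less than its allowance; on a single step the median may help or not; for a next step of this class computed alike, add the class's median to its barrier at M06-2X/def2-TZVP and allow 1.1 kcal/mol either way for the barrier at ωB97M-V/def2-TZVP: the sum lay that near in eight of ten or more of the steps counted. Left as it stands, this step's 48.9 kcal/mol at M06-2X/def2-TZVP lies 0.8 kcal/mol from its barrier at ωB97M-V/def2-TZVP; the sum with the median, 48.0 kcal/mol, is 0.1 kcal/mol off, within the allowance. This step is one of the 217 steps counted.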